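In `CC(C)[C@H:2]([C:9]#[CH:3])[O:5][CH:4]=[CH2:7]>>CC(C)[CH:2]=[C:9]=[CH:3][CH2:7][CH:4]=[O:5]` one bond has to be made, C7-C3, and one has to be broken, O5-C2. As drawn, from left to right, this step is a propargyl Claisen-type [3,3]-sigmatropic rearrangement to an allene.

The reactant is an open chain with no ring in it. C2 is a stereocentre carrying one hydrogen and three groups: an isopropyl group, the oxygen O5 and the alkyne carbon C9. C9 is the inner carbon of a terminal alkyne and bears no hydrogen, while C3 at the end of that triple bond holds one hydrogen. O5 links C2 to a vinyl group: C4 bears one hydrogen and is double-bonded to C7, a methylene end with two hydrogens. The two carbons that have to meet, C3 and C7, are both chain ends, and four atoms lie between them along the chain: C9, C2, O5 and C4.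

Four further bonds change their order in the same step. C4-O5 rises to a double bond and C7-C4 drops to a single bond. C2-C9 rises to a double bond and C9-C3 drops from a triple to a double bond. At the saddle point the reacting atoms form a ring of six atoms: C2, C9, C3, C7, C4 and O5.

The product is again an open chain. C4 and O5 are now an aldehyde group, and the methylene C7 joins that group to C3. C2 now bears the isopropyl group and one hydrogen at one end of the allene, whose other end is C3, with C9 in the middle.

On geometries from B3LYP-D3(BJ)/def2-SVP throughout: electronic energies in the gas phase, with barriers from the reactant at its lowest located minimum. From M06-2X/def2-TZVP to ωB97M-V/def2-TZVP this step's barrier goes from 34.0 kcal/mol to 32.8 kcal/mol: by -1.2 kcal/mol. Over 112 steps of the class, computed alike, that change has a median of -1.2 kcal/mol; its middle eight tenths run from -1.8 kcal/mol to -0.9 kcal/mol: this step lies inside that span. What to allow for on a next step of this class computed alike: 0.6 kcal/mol around the barrier at M06-2X/def2-TZVP with the class's median added, as in eight of ten or more of these steps. On this step itself 34.0 kcal/mol with the median added gives 32.8 kcal/mol, 0.0 kcal/mol from the 32.8 kcal/mol at ωB97M-V/def2-TZVP: within that allowance.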